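`OC1[CH:3]([CH:4]=[CH2:5])[CH:7]1[NH2:2]`

Student: If a paper quotes a barrier for this hydrogen shift, how much does the number depend on the level that was used?

Tutor: Start with the ring of six atoms in which the bonds change at the saddle point: H2, N2, C7, C3, C4 and C5. The reactant is `OC1[CH:3]([CH:4]=[CH2:5])[CH:7]1[NH2:2]`, a three-membered carbon ring that carries a hydroxyl group on one carbon, an amino group on C7 and a vinyl group on C3. The product is `[H]/[N:2]=[CH:7]/C(O)/[CH:3]=[CH:4]\[CH3:5]`, an open chain.

Walk round the six atoms. N2-H2 breaks and C5-H2 forms, so the hydrogen leaves the amino nitrogen and ends on the terminal carbon of the vinyl group, which becomes a methyl group. C7-C3 breaks, and with it the small ring opens. C7-N2 rises to a double bond, which gives the imine end of the chain. C3-C4 rises to a double bond, and C5-C4 drops to a single bond, so the alkene has moved one position along.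

Now the energies. The saddle point and the minima on both sides of it were optimised at B3LYP-D3(BJ)/def2-SVP, and each other level is a single point on those geometries. As a convention, energies are given in electronic energy at B3LYP-D3(BJ)/def2-SVP in the gas phase, unless something else is named, and a barrier is counted from the minimum at the reactant end of the path.

Two questions are open. What happens to the barrier when the same structures are evaluated at another level? And how high is the barrier in each case?

Take the shifts before the barriers themselves. The calculation gives that going from B3LYP-D3(BJ)/def2-SVP to B3LYP/def2-SVP//B3LYP-D3(BJ)/def2-SVP, in electronic energy in the gas phase, raises the barrier, counted from the minimum at the reactant end of the path, by 1.1 kcal/mol. For the remaining level, the calculation gives that going from B3LYP-D3(BJ)/def2-SVP to ωB97M-V/def2-TZVP//B3LYP-D3(BJ)/def2-SVP, in electronic energy in the gas phase, raises the barrier, counted from the minimum at the reactant end of the path, by 5.6 kcal/mol.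

With the shifts in hand, the barriers come in the same order of levels: according to the calculation, the barrier in electronic energy above the minimum at the reactant end of the path in the gas phase, always with the saddle point and the minima on both sides as optimised at B3LYP-D3(BJ)/def2-SVP, comes to 20.9 kcal/mol at B3LYP-D3(BJ)/def2-SVP, 21.9 kcal/mol at B3LYP/def2-SVP and 26.4 kcal/mol at ωB97M-V/def2-TZVP.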